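Few groups stand on the reacting atoms in `CCC/[CH:8]=[S+:3]/[O-:1].C[C:9]#[C:4]Br>>CCC[C@@H:8]1[S:3][O:1][C:4](Br)=[C:9]1C`. A propyl chain sits on C8 of the sulfine, next to S3, which bears the formal positive charge, while O1 bears the negative one. The alkyne carries a methyl group on C9 and a bromine on C4. As drawn, from left to right, this step is a 1,3-dipolar cycloaddition of a sulfine (a thiocarbonyl oxide) to an alkyne. Two bonds form, C8-C9 and O1-C4, and the product is a five-membered ring that holds C8, S3, O1, C4 and C9.

The forecaster reasoned that an alkyne was a less reactive partner than an alkene because its triple bond had to bend more on the way to the transition state. It judged that the sulfine was a reactive dipole of no exceptional strength. For the overall energy, the forecaster reasoned that two new single bonds and the loss of the charge separation should outweigh the two pi bonds given up. It thought that the weak sulfur-oxygen single bond of the product should temper that gain.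

For all that follows, the level is ωB97M-V/def2-TZVP//B3LYP-D3(BJ)/def2-SVP in the gas phase and the energies are given in electronic energy, unless something else is named; a barrier is counted from the separated molecules. The calculation finds a barrier in electronic energy above the separated molecules at ωB97M-V/def2-TZVP//B3LYP-D3(BJ)/def2-SVP in the gas phase that comes to 23.8 kcal/mol. On the height of this climb, the blind forecast of 19.0 kcal/mol for the barrier in electronic energy above the separated molecules at ωB97M-V/def2-TZVP//B3LYP-D3(BJ)/def2-SVP in the gas phase lies 4.8 kcal/mol under the calculated value.

The same saddle point can be quoted in several kinds of energy, beginning from the bare electronic energy just given. Adding zero-point energy gives a barrier in electronic energy with zero-point energy above the separated molecules at ωB97M-V/def2-TZVP//B3LYP-D3(BJ)/def2-SVP in the gas phase that comes to 24.7 kcal/mol. Passing to enthalpy gives a barrier in enthalpy above the separated molecules at ωB97M-V/def2-TZVP//B3LYP-D3(BJ)/def2-SVP in the gas phase that comes to 24.3 kcal/mol. The free energy of activation is the difference in Gibbs free energy between the saddle point and the starting state, the quantity that enters a rate constant. The harmonic treatment yields a barrier in free energy (harmonic, 1 atm) above the separated molecules at ωB97M-V/def2-TZVP//B3LYP-D3(BJ)/def2-SVP in the gas phase that comes to 36.3 kcal/mol. Treating the low modes after Grimme yields a barrier in free energy (low modes after Grimme, 1 atm) above the separated molecules at ωB97M-V/def2-TZVP//B3LYP-D3(BJ)/def2-SVP in the gas phase that comes to 37.1 kcal/mol. A change of standard state turns the harmonic figure into a barrier in free energy (harmonic, 1 M) above the separated molecules at ωB97M-V/def2-TZVP//B3LYP-D3(BJ)/def2-SVP in the gas phase that comes to 34.4 kcal/mol. The same change turns the Grimme figure into a barrier in free energy (low modes after Grimme, 1 M) above the separated molecules at ωB97M-V/def2-TZVP//B3LYP-D3(BJ)/def2-SVP in the gas phase that comes to 35.2 kcal/mol.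

Where the count starts is a separate question. The calculation also has a barrier in electronic energy above the complex of the two partners at ωB97M-V/def2-TZVP//B3LYP-D3(BJ)/def2-SVP in the gas phase that comes to 26.0 kcal/mol. The Grimme treatment has a barrier in free energy (low modes after Grimme, 1 atm) above the complex of the two partners at ωB97M-V/def2-TZVP//B3LYP-D3(BJ)/def2-SVP in the gas phase that comes to 28.4 kcal/mol.

What remains is where the step leads. The path ends with a reaction energy in electronic energy between the minima at the two ends of the path at ωB97M-V/def2-TZVP//B3LYP-D3(BJ)/def2-SVP in the gas phase that comes to -52.5 kcal/mol. The geometry level gives a reaction energy in electronic energy between the minima at the two ends of the path at B3LYP-D3(BJ)/def2-SVP in the gas phase that comes to -62.0 kcal/mol. The separated molecules give a reaction energy in electronic energy between the separate, relaxed molecules of the two sides at ωB97M-V/def2-TZVP//B3LYP-D3(BJ)/def2-SVP in the gas phase that comes to -55.2 kcal/mol. The blind forecast of -33.0 kcal/mol for the reaction energy in electronic energy between the separate, relaxed molecules of the two sides at ωB97M-V/def2-TZVP//B3LYP-D3(BJ)/def2-SVP in the gas phase lies 22.2 kcal/mol over the calculated value.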